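Read this step with me from left to right: `Cc1cc(S(=O)(=O)N(C)C[C@]2(c3ccc[c:6]([Cl:5])n3)CO2)ccc1Cl.c1cc[c:4]([O-:3])cc1>>Cc1cc(S(=O)(=O)N(C)C[C@]2(c3ccc[c:6]([O:3][c:4]4ccccc4)n3)CO2)ccc1Cl.[Cl-:5]`.

What would you think of at once, seeing only these structures? The forecaster reasoned that the ring nitrogen would be the main activating feature, since it could take up negative charge as C6 became tetrahedral. As drawn, the step is an attack of an anionic nucleophile on an aromatic carbon that bears a halogen. You can read the drawn change for yourself: C6-O3 forms, C6-Cl5 breaks, and the chlorine leaves as chloride.

What do you make of the attacking partner? The forecaster judged the phenoxide to be a delocalised, rather weak nucleophile. It reasoned that the anion would have to give up much of its charge to the ring. And the two partners lying side by side? The forecaster expected the anion to be strongly bound against the polarised hydrogens and the sulfonyl region of the substrate, and it thought that this binding would be partly lost at the transition state. The forecaster argued that the good leaving group and the ring nitrogen would moderate those costs. The forecaster concluded with a single figure for the barrier.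

What about the two changing bonds? The forecaster inferred from the weak nucleophile that the transition state would be fairly late in the approach of oxygen. C6-O3 should be somewhat longer than a normal aryl ether bond, but it should be clearly bonding. C6-Cl5 should be stretched, since the departure of chloride would be only partly developed at the saddle point.

Now you get to see the calculation. The source of geometries and energies is the neural network potential OrbMol v2. The measure is electronic energy in the gas phase, the zero the complex of the two partners, save where noted.

How high is the barrier, then? The calculation finds a barrier of 21.3 kcal/mol. The blind forecast of 22.0 kcal/mol for the barrier lies 0.7 kcal/mol over the calculated value. And the step as a whole? It comes with a reaction energy of -22.4 kcal/mol, between the minima at the two ends of the path, where the products lie together as one complex. Only one starting conformer was followed.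

Now look at the bonds at the saddle point. Bond orders (Wiberg) and charges are from GFN2-xTB. How far have they come? The computed structure carries a bond order of 0.48 for C6-O3 at the transition state, a bond order of 0.87 for C6-Cl5 and a bond order of 1.20 for C4-O3.

What about the lengths? Take the bond that forms. The optimised geometry places C6-O3 at 1.79 Å at the transition state. The forecast of 1.85 Å for C6-O3 is 0.06 Å longer than the calculated value. For the ether bond you then have C6-O3 at 1.36 Å at the product end of the path.

Now turn to the carbon-chlorine bond. Here you read C6-Cl5 at 1.76 Å at the reactant end of the path, and beside it C6-Cl5 at 1.81 Å at the transition state. The forecast of 2.08 Å for C6-Cl5 is 0.27 Å longer than the calculated value. The potential learned to reproduce ωB97M-V/def2-TZVPD energies and forces. The energy of the saddle point was lowered by three tenths of a kcal/mol, a correction fitted to DFT on steps of this kind.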